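Which groups sit on or next to the reacting atoms of this step? The step as drawn is `O=C[C@@H]1[C@@H](c2ccco2)[C@H:9]2[CH:8]=[CH:7][C@@H:2]1[C:3](=O)[O:5]2>>O=[C:3]=[O:5].O=C[C@@H]1[C@@H](c2ccco2)[CH:9]=[CH:8][CH:7]=[CH:2]1`.

As drawn, from left to right, this step is a retro-Diels-Alder loss of carbon dioxide from the bicyclic adduct of a 2-pyrone and an alkene.

What stands at the atoms that lose a bond? In `O=C[C@@H]1[C@@H](c2ccco2)[C@H:9]2[CH:8]=[CH:7][C@@H:2]1[C:3](=O)[O:5]2`, C2 and C9 are the two bridgehead carbons, and each carries one hydrogen. C2 is bonded to C3, the carbonyl carbon of the cyclic ester, and C9 is bonded to O5, the ester's ring oxygen. C3 and O5 thus form one bridge between the bridgeheads, and C7 and C8, joined by a double bond, form a second.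

What lies next to the bridgeheads in the third bridge? This bridge has two saturated carbons. The one bonded to C2 bears a formyl group, and the one bonded to C9 bears a furyl group, attached through the furan carbon beside the furan oxygen.

What are the molecules on the product side? One is `O=[C:3]=[O:5]`, made up of C3, O5 and the former carbonyl oxygen. The other is `O=C[C@H]1C=CC=C[C@@H]1c1ccco1`, a six-membered carbon ring with two double bonds joined by a single bond, and with the formyl and furyl groups on neighbouring saturated ring carbons.

Which bonds are gone, and which are new? Two bonds break, C2-C3 and C9-O5, and no bond joins two atoms that were apart in the reactant. C2-C7 rises to a double bond, as does C8-C9. C7-C8 drops to a single bond, and O5-C3 rises to a double bond.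

Geometries, harmonic frequencies and energies are all computed at B3LYP-D3(BJ)/def2-SVP in the gas phase; for both reaction energies the reactant side's energy is taken off the product side's: a difference between the separate, relaxed molecules of the two sides; throughout this class one molecule becomes two; each species counts as an ideal gas at 1 atm, 298.15 K.

A correction of -15.2 kcal/mol leads from this step's reaction energy of -3.8 kcal/mol in electronic energy to -19.0 kcal/mol in free energy.

By itself the entropy term is -12.9 kcal/mol: each of the two products has translation and rotation of its own, where the one reactant had a single share; zero-point energy and thermal enthalpy make up the other -2.3 kcal/mol of the correction.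

Whatever the class, over 8,144 computed steps in which one molecule becomes two, the largest with 24 non-hydrogen atoms, the corrections centre on a median of -15.1 kcal/mol, with four in five between -17.1 kcal/mol and -13.3 kcal/mol; for a step whose class is not counted, that gives: electronic reaction energy less 15.1 kcal/mol, margin 2.0 kcal/mol. That margin comes from the steps counted, most of which lose a small molecule, and does not hold for every class: many steps that split a molecule take off about 18 kcal/mol.

Among 384 counted steps of this class the median correction is -15.2 kcal/mol; -15.6 kcal/mol to -14.8 kcal/mol holds four in five; this step's own correction lies inside that range.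

For a further step of the class: take 15.2 kcal/mol off its electronic reaction energy to obtain the one in free energy; margin 0.4 kcal/mol, as far as that range reaches from the median; the margins told here describe the correction's spread, not the reaction energy's accuracy.

The coarser rule, worked on this step, gives -18.9 kcal/mol where the calculation has -19.0 kcal/mol: 0.1 kcal/mol apart, inside the coarser rule's margin of 2.0 kcal/mol.

The class's rule on this step: -3.8 kcal/mol less 15.2 kcal/mol gives -19.0 kcal/mol, which is the computed value to the tenth; of the two the class's rule lands nearer.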